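Everything in this case begins with two structures, drawn with labels on the reacting atoms: `C[C:4](CF)=[O+:3][BH3-:1]>>C[C@H:4](CF)[O:3][BH2:1]`. As drawn, from left to right, this step is a hydride shift from boron to carbon in the Lewis adduct of a borane and a carbonyl compound.

The left-hand structure is one neutral molecule, and the reacting atoms lie along the chain B1, O3, C4. The carbonyl compound is a ketone: C4 bears a methyl group and a fluoromethyl group, and a double bond joins it to O3. The fluorine stands on the carbon next to C4, and the methyl group on the other side of C4 carries only hydrogens. O3 has the double bond to C4 and a single bond to B1, and it bears a formal positive charge. B1 is the boron of the borane part. It bears three hydrogens, H1 among them, with O3 as its fourth neighbour, and it has a formal negative charge. The two formal charges therefore stand on neighbouring atoms. H1 is attached to B1, and B1 reaches C4 through O3.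

Three changes can be read from the drawing. B1-H1 breaks. H1-C4 forms. C4-O3 drops to a single bond. B1-O3 is drawn as a single bond on both sides of the arrow, and the two unnamed hydrogens on B1 stay where they are. One molecule stands on each side of the arrow.

In the product, C4 bears four different groups, namely methyl, fluoromethyl, the former H1 and O3, and it is drawn as a stereocentre of defined configuration. O3 and B1 are formally neutral: O3 links C4 to B1, and B1 bears two hydrogens beside O3.

Both barriers count from the reactant at its lowest located minimum, at B3LYP-D3(BJ)/def2-SVP in the gas phase, with geometries and harmonic frequencies of that level; in this class one molecule passes through the saddle point. The energy that vibrations keep at absolute zero, the zero-point energy, differs between starting point and saddle point: that difference is added. The barrier goes from 16.9 kcal/mol in electronic energy to 15.9 kcal/mol with zero-point energy: by -1.0 kcal/mol. 177 reactions counted for the class: a median correction of -0.9 kcal/mol, four in five between -1.2 kcal/mol and -0.7 kcal/mol. A margin of 0.3 kcal/mol around the electronic barrier less 0.9 kcal/mol took in at least four in five of these reactions: keep it for a further reaction. Here: 16.0 kcal/mol with the median correction, 15.9 kcal/mol by the calculation: 0.1 kcal/mol apart, inside the margin.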